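How far does the barrier of this step differ from one level of theory to another?

Start with what is drawn: `COC(=O)[C:5](C)=[N+:8]=[N-:7].C[C:3]#[C:4]C(F)(F)F>>COC(=O)[C@@:5]1(C)[N:8]=[N:7][C:4](C(F)(F)F)=[C:3]1C`. In the first reactant, C5 carries a methyl group and an ester group, and it is bonded to N8, which is bonded in turn to N7. In the second reactant, C3 bears a methyl group and C4 bears a trifluoromethyl group. Two bonds form, C5-C3 and N7-C4, and the product is a ring of five atoms: C5, N8, N7, C4 and C3.

The step drawn here, read from left to right, is a 1,3-dipolar cycloaddition of a diazo compound to an alkyne.

The saddle point and the minima on both sides were optimised at B3LYP-D3(BJ)/def2-SVP, and every other level here is a single point on those structures. What shift in the barrier comes with each other level? And what value does the barrier have at each one?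

For the energies, unless something else is named, an energy here is an electronic energy at B3LYP-D3(BJ)/def2-SVP in the gas phase and a barrier is counted from the separated molecules.

Begin with the level that keeps the basis set of the optimisation. From B3LYP-D3(BJ)/def2-SVP to B3LYP/def2-SVP//B3LYP-D3(BJ)/def2-SVP the barrier, counted from the separated molecules, rises by 8.9 kcal/mol; both barriers are in electronic energy in the gas phase. Two levels keep the functional and change the basis set. In the first case, from B3LYP-D3(BJ)/def2-SVP to B3LYP-D3(BJ)/6-31G(d)//B3LYP-D3(BJ)/def2-SVP the barrier, counted from the separated molecules, falls by 1.1 kcal/mol; both barriers are in electronic energy in the gas phase. In the second case, from B3LYP-D3(BJ)/def2-SVP to B3LYP-D3(BJ)/def2-TZVP//B3LYP-D3(BJ)/def2-SVP the barrier, counted from the separated molecules, rises by 3.4 kcal/mol; both barriers are in electronic energy in the gas phase. Two further levels remain. For the first of these, from B3LYP-D3(BJ)/def2-SVP to M06-2X/6-311+G(d,p)//B3LYP-D3(BJ)/def2-SVP the barrier, counted from the separated molecules, rises by 2.9 kcal/mol; both barriers are in electronic energy in the gas phase. For the second, from B3LYP-D3(BJ)/def2-SVP to ωB97M-V/def2-TZVP//B3LYP-D3(BJ)/def2-SVP the barrier, counted from the separated molecules, rises by 3.5 kcal/mol; both barriers are in electronic energy in the gas phase.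

Now the barriers themselves, in the same sequence. In the calculation, keeping the structures of the saddle point and of the minima on both sides as B3LYP-D3(BJ)/def2-SVP gave them, the barrier in electronic energy above the separated molecules in the gas phase is 11.8 kcal/mol at B3LYP-D3(BJ)/def2-SVP, 20.7 kcal/mol at B3LYP/def2-SVP, 10.7 kcal/mol at B3LYP-D3(BJ)/6-31G(d), 15.2 kcal/mol at B3LYP-D3(BJ)/def2-TZVP, 14.7 kcal/mol at M06-2X/6-311+G(d,p) and 15.3 kcal/mol at ωB97M-V/def2-TZVP.

The two ends of the step remain, the separated reactants and the product. How does the reaction energy stand at each level? First comes a reaction energy that comes to -47.4 kcal/mol in electronic energy between the separate, relaxed molecules of the two sides at B3LYP-D3(BJ)/def2-SVP in the gas phase. Next stands a reaction energy that comes to -38.4 kcal/mol in electronic energy between the separate, relaxed molecules of the two sides at B3LYP/def2-SVP//B3LYP-D3(BJ)/def2-SVP in the gas phase. The third entry is a reaction energy that comes to -50.1 kcal/mol in electronic energy between the separate, relaxed molecules of the two sides at B3LYP-D3(BJ)/6-31G(d)//B3LYP-D3(BJ)/def2-SVP in the gas phase. The fourth entry is a reaction energy that comes to -40.7 kcal/mol in electronic energy between the separate, relaxed molecules of the two sides at B3LYP-D3(BJ)/def2-TZVP//B3LYP-D3(BJ)/def2-SVP in the gas phase. Then comes a reaction energy that comes to -48.4 kcal/mol in electronic energy between the separate, relaxed molecules of the two sides at M06-2X/6-311+G(d,p)//B3LYP-D3(BJ)/def2-SVP in the gas phase. The sequence closes with a reaction energy that comes to -50.8 kcal/mol in electronic energy between the separate, relaxed molecules of the two sides at ωB97M-V/def2-TZVP//B3LYP-D3(BJ)/def2-SVP in the gas phase.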